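`C[C@@:5]12CC[C@@H:1]([N:3]=[N:6]1)[N:8]=[N:4]2>>C[C:5]1=[N:6][N:3]=[CH:1]CC1.[N:8]#[N:4]`

`C[C@:5]12[C@H](C(N)=O)C[C@H:1]([N:3]=[N:6]1)[N:8]=[N:4]2>>C[C:5]1=[N:6][N:3]=[CH:1]C[C@H]1C(N)=O.[N:8]#[N:4]`

Taken from left to right as drawn, each of the two reactions is a retro-Diels-Alder loss of dinitrogen from the bridged adduct of an azine and an alkene or allene.

A single change separates the two structures: where the hydrogen member has a hydrogen on the ring carbon bonded to C5, the carbamoyl member has a carbamoyl group. On the left of each reaction stands one bridged molecule. Its two bridgehead carbons are C5, which bears the methyl group, and C1, which bears a hydrogen. Three bridges join them: N6 and N3, N4 and N8, and a two-carbon chain. On the right stand two molecules, a six-membered ring and dinitrogen. The ring is made of C5, N6, N3, C1 and the two-carbon chain; the dinitrogen is N4 and N8. C5-N4 breaks and N8-C1 breaks. C5-N6 rises to a double bond and C1-N3 rises to a double bond, N4-N8 rises to a triple bond, and N3-N6 drops to a single bond. The carbamoyl group sits on a carbon next to C5, on neither C5 nor C1 itself, with one methylene between that carbon and C1. On the right-hand side it stands on the same carbon, in the six-membered ring, next to C5 again.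

Which member has the lower, that is the more negative, reaction energy is said only for differences above 1.0 kcal/mol; the four reaction energies are electronic energies, computed for the gas phase; the structures of reactants and products were optimised once, at B3LYP-D3(BJ)/def2-SVP, and both levels use them; for both members the reaction energy is taken between the separate, relaxed molecules of the two sides, right-hand side less left-hand side.

At M06-2X/def2-TZVP the hydrogen member shows a reaction energy of -37.3 kcal/mol, the carbamoyl member one of -39.0 kcal/mol; the carbamoyl member's reaction energy is the lower of the two, by 1.7 kcal/mol.

At ωB97M-V/def2-TZVP, -35.4 kcal/mol is computed as the reaction energy of the hydrogen member, -37.0 kcal/mol as that of the carbamoyl member: the carbamoyl member is lower in reaction energy by 1.6 kcal/mol.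

Subtracting the hydrogen member's reaction energy from the carbamoyl member's gives the energy of a formal exchange: the carbamoyl member's reaction forwards, the hydrogen member's backwards.

As the level changes, the hydrogen member's reaction energy shifts by +1.9 kcal/mol, the carbamoyl member's by +2.0 kcal/mol; the difference between the two changes by 0.1 kcal/mol, from -1.7 kcal/mol to -1.6 kcal/mol.

Within the class (416 counted pairs from 385 reactions), this change of level shifts a reaction energy by 2.0 kcal/mol and the difference within a pair by 0.2 kcal/mol, median sizes; in eight pairs out of ten the difference changes by at most 0.3 kcal/mol; ranking is possible at M06-2X/def2-TZVP for 201 pairs: at ωB97M-V/def2-TZVP the ranking comes out the same in 183, opposite in none, too close to call in 18; this pair was itself counted for the class.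

In the case of one more pair from this class, carry the difference at M06-2X/def2-TZVP over unchanged; eight times out of ten the difference at ωB97M-V/def2-TZVP lies within 0.3 kcal/mol of that; the ranking is kept in 183 of 201 ranked pairs; a difference changes by 0.2 kcal/mol in the median, a reaction energy on its own shifts by 2.0 kcal/mol: at least twice as much; the counts compare one setting with the other and give no verdict on either level.

The rule, applied to this pair, misses by 0.1 kcal/mol, within the 0.3 kcal/mol allowed; and the carbamoyl member keeps the lower reaction energy from M06-2X/def2-TZVP to ωB97M-V/def2-TZVP.

How often such an estimate holds was counted on some computed cases of the class; for further cases it may hold less often.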